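Look at the two molecules with me, and start with the groups on the reacting atoms. In the diene `O=[N+]([O-])/[CH:4]=[CH:1]/[CH:3]=[CH2:8]` the nitro group sits on C4, one end of the diene, and the other end, C8, is a methylene end. C1 and C3 are the inner carbons. In the aldehyde `Brc1ccc(C[CH:2]=[O:5])cc1` C2 is the carbonyl carbon, double-bonded to O5, and it carries the bromobenzyl group.

What can these two do? The carbonyl group can add across the two ends of the diene, and a ring of six atoms closes. There are two ways to pair the ends. The meta pairing forms C8-C2 and C4-O5, as drawn for exo meta in `O=[N+]([O-])/[CH:4]=[CH:1]/[CH:3]=[CH2:8].Brc1ccc(C[CH:2]=[O:5])cc1>>O=[N+]([O-])[C@H:4]1[CH:1]=[CH:3][CH2:8][C@H:2](Cc2ccc(Br)cc2)[O:5]1`. The ortho pairing forms C4-C2 and C8-O5, as drawn for endo ortho in `O=[N+]([O-])/[CH:4]=[CH:1]/[CH:3]=[CH2:8].Brc1ccc(C[CH:2]=[O:5])cc1>>O=[N+]([O-])[C@H:4]1[CH:1]=[CH:3][CH2:8][O:5][C@H:2]1Cc1ccc(Br)cc1`. In both pairings C2-O5, C4-C1 and C3-C8 drop to single bonds and C1-C3 rises to a double bond. Each pairing comes as endo and as exo, which gives four paths. Endo meta ends in `O=[N+]([O-])[C@H]1C=CC[C@@H](Cc2ccc(Br)cc2)O1` and exo ortho in `O=[N+]([O-])[C@H]1C=CCO[C@@H]1Cc1ccc(Br)cc1`.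

What would you expect from the structures alone? The forecaster reasoned that the nitro group would drain electron density from the diene and would make C8 the most electrophilic site. It thought that C4 would be the place to park negative charge. The forecaster reasoned that the carbonyl oxygen would be nucleophilic and that C2 would be electrophilic. It argued that the natural match would be O5 to C8 and C2 to C4, the ortho pairing. The forecaster expected that both ortho paths would lie below both meta paths. It expected that exo would lie slightly below endo within each pairing.

Unless something else is named, an energy here is an electronic energy at ωB97M-V/def2-TZVP on geometries from B3LYP-D3(BJ)/def2-SVP in the gas phase and a barrier is counted from the separated molecules. The blind forecast that the barriers would rise in the order the exo ortho path, the endo ortho path, the exo meta path and the endo meta path holds as far as the calculation tells them apart: in rising order of the barrier in electronic energy above the separated molecules at ωB97M-V/def2-TZVP//B3LYP-D3(BJ)/def2-SVP in the gas phase: the endo ortho path, 20.2 kcal/mol, and the exo ortho path, 20.5 kcal/mol, about the same; the endo meta path, 25.1 kcal/mol, and the exo meta path, 25.8 kcal/mol, about the same.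

Set the two ortho paths side by side: the barrier in electronic energy above the separated molecules at ωB97M-V/def2-TZVP//B3LYP-D3(BJ)/def2-SVP in the gas phase of the endo ortho path and that of the exo ortho path lie 0.3 kcal/mol apart, which counts as about the same. The endo ortho path and the exo ortho path lie too close to name a winner. Now keep endo and switch the pairing: the barrier in electronic energy above the separated molecules at ωB97M-V/def2-TZVP//B3LYP-D3(BJ)/def2-SVP in the gas phase of the endo ortho path lies 4.9 kcal/mol below that of the endo meta path. Switch pairing and shape at once: the barrier in electronic energy above the separated molecules at ωB97M-V/def2-TZVP//B3LYP-D3(BJ)/def2-SVP in the gas phase of the exo meta path lies 5.6 kcal/mol above that of the endo ortho path. Over all four paths the calculation finds a range of 5.6 kcal/mol between the lowest and the highest value of the barrier in electronic energy above the separated molecules at ωB97M-V/def2-TZVP//B3LYP-D3(BJ)/def2-SVP in the gas phase in the series.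

What do the transition states look like? At each one the reacting atoms form a ring of six atoms. Bond orders are Wiberg bond orders in the IAO basis and charges are IAO charges, at B3LYP-D3(BJ)/def2-SVP. How far along is each path at its saddle point? The transition state is central in all four paths. On the meta side, on average the two forming bonds stand at 42% of their change in bond order at the transition state of the exo meta path, and on average the two forming bonds stand at 42% of their change in bond order at the transition state of the endo meta path. On the ortho side, on average the two forming bonds stand at 43% of their change in bond order at the transition state of the endo ortho path, and on average the two forming bonds stand at 42% of their change in bond order at the transition state of the exo ortho path.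

Do the two new bonds keep pace with each other? In rising order of the synchronicity at the transition state: the endo meta path, 0.77; the exo meta path, 0.83; the exo ortho path, 0.97, and the endo ortho path, 0.98, about the same. Bond by bond, at the transition state of the exo ortho path, C8-O5 and C4-C2 are about equally far along. Turn to the endo meta path: at the transition state of the endo meta path, C4-O5 is less advanced than C8-C2.

And the charges on the two ends of the diene? Exo meta shows a charge of -0.28 e on C8 at the transition state of the exo meta path and a charge of 0.05 e on C4. Endo meta shows a charge of -0.27 e on C8 at the transition state of the endo meta path and a charge of 0.03 e on C4. Endo ortho shows a charge of -0.13 e on C4 at the transition state of the endo ortho path and a charge of -0.09 e on C8. Exo ortho shows a charge of -0.14 e on C4 at the transition state of the exo ortho path and a charge of -0.09 e on C8.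

Now the reaction energies. In rising order of the reaction energy in electronic energy between the separate, relaxed molecules of the two sides at ωB97M-V/def2-TZVP//B3LYP-D3(BJ)/def2-SVP in the gas phase: the exo meta path, -33.0 kcal/mol; the endo meta path, -30.3 kcal/mol, and the exo ortho path, -29.5 kcal/mol, about the same; the endo ortho path, -27.9 kcal/mol. How does the reaction energy go with the barrier across these paths?

Among the four paths, in every pair that differs in both, the lower barrier in electronic energy above the separated molecules at ωB97M-V/def2-TZVP//B3LYP-D3(BJ)/def2-SVP in the gas phase goes with the higher reaction energy between the separate, relaxed molecules of the two sides; in one further pair the barrier differs though the reaction energy does not.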